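`N[C:1](CO[CH2:5]O)=[O:8]`

How far is the barrier of a step like this one corrected, in which direction, and what margin do I keep on a further step?

Start with the ring of four reacting atoms at the saddle point, C1, O8, H5 and C5, in this reaction: `N[C:1](CO[CH2:5]O)=[O:8]>>N[C:1]1([OH:8])CO[CH:5]1O`. A carbon-carbon bond forms, a hydrogen-oxygen bond forms, a carbon-hydrogen bond breaks and a carbon-oxygen double bond becomes a single bond: this pattern the step shares with the other members of its class, steps that start from one molecule, all from two public data sets, all recomputed at one level. Membership goes by the changing bonds and by which of them share an atom, not by what else the molecule bears; the largest member has 10 non-hydrogen atoms.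

Now let us read the drawing slowly. The reactant is one open-chain molecule with a primary amide at one end. C1 carries the amino group and the carbonyl oxygen O8, and it is bonded to a methylene carbon. That methylene carbon is bonded to an ether oxygen, and the ether oxygen is bonded to C5. C5 carries a hydroxyl group and two hydrogens, one of which is H5. Two atoms stand between C1 and C5 along the chain: the methylene carbon and the ether oxygen.

Four bonds change. C5-H5 breaks and O8-H5 forms, which places H5 on the carbonyl oxygen. C5-C1 forms between the two carbons, and C1-O8 drops to a single bond.

What is new in the product is a four-membered ring made of C1, the methylene carbon, the ether oxygen and C5. C1 now bears the amino group and a hydroxyl group made of O8 and the former H5, while C5 bears its hydroxyl group and one remaining hydrogen.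

Measured from the minimum at the reactant end of the path, the two barriers share one level, B3LYP-D3(BJ)/def2-SVP, which also gave geometries and harmonic frequencies; the gas counts as ideal, 1 atm, 298.15 K; in this class one molecule passes through the saddle point. To the electronic barrier are added the changes in zero-point energy and thermal enthalpy and the entropy term, which is minus the temperature times the change in entropy. The electronic barrier of this step, 81.0 kcal/mol, becomes 79.5 kcal/mol in free energy: the correction amounts to -1.5 kcal/mol. 96 of this class's steps give a median correction of -2.3 kcal/mol; their middle four fifths span -3.3 kcal/mol to -1.1 kcal/mol; the step told here lies inside that range. On a further step of the class take 2.3 kcal/mol off the electronic barrier and keep a margin of 1.2 kcal/mol: that held in at least four of five counted steps. Tried on this step: 81.0 kcal/mol with 2.3 kcal/mol taken off comes to 78.7 kcal/mol; the calculation gives 79.5 kcal/mol: 0.8 kcal/mol off, inside the margin.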